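`Br[c:4]1[cH:3][cH:2]o[cH:1]1.O=C[CH:5]=[CH2:8]>>O=C[C@H:5]1[C@@H:1]2O[C@@H:2]([CH:3]=[C:4]2Br)[CH2:8]1`

`Br[c:4]1[cH:3][cH:2]o[cH:1]1.COC(=O)[CH:5]=[CH2:8]>>COC(=O)[C@H:5]1[C@@H:1]2O[C@@H:2]([CH:3]=[C:4]2Br)[CH2:8]1`

As drawn, from left to right, either reaction is a Diels-Alder reaction.

Common to both members is the diene, a furan with bromine on C4. Going round the ring from the oxygen: C1, C4, C3, C2, and back to the oxygen, so C1 and C2 are the two carbons bonded to it, and those are the diene's ends. The dienophile in each case is an alkene with the double bond C8-C5, where C8 is a methylene end and C5 carries a carbonyl group.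

Two bonds form, the same pair in both members: C2-C8 and C1-C5. Nothing breaks outright. C8-C5 drops to a single bond, C2-C3 and C4-C1 each drop to a single bond, and C3-C4 rises to a double bond.

The one difference sits on C5. The formyl member uses propenal, with a formyl group there; the methoxycarbonyl member uses methyl acrylate, with a methoxycarbonyl group there. C5 gains a bond, C1-C5, so the varied group stands directly on a reacting atom.

Each product is a bicycle: a six-membered carbon ring C1, C5, C8, C2, C3, C4, bridged across C1 and C2 by the former furan oxygen.

The barriers are given in electronic energy, in the gas phase; at 1.0 kcal/mol or less a gap counts as too close to call; either member's barrier starts from the separated molecules; the energies at both levels rest on the geometries optimised at B3LYP-D3(BJ)/def2-SVP.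

At B3LYP-D3(BJ)/def2-SVP one finds a barrier of 12.6 kcal/mol for the formyl member and of 12.6 kcal/mol for the methoxycarbonyl member: the two are the same to the tenth, too close to call.

The formyl member comes to a barrier of 17.8 kcal/mol at ωB97M-V/def2-TZVP, the methoxycarbonyl member to one of 16.7 kcal/mol; the methoxycarbonyl member's is the lower by 1.1 kcal/mol.

Between B3LYP-D3(BJ)/def2-SVP and ωB97M-V/def2-TZVP the two barriers move by +5.2 kcal/mol (the formyl member) and +4.1 kcal/mol (the methoxycarbonyl member); with its sign, as the methoxycarbonyl member's barrier less the formyl member's, the gap reads 0.0 kcal/mol and then -1.1 kcal/mol: a move of 1.1 kcal/mol.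

Over 3,504 counted pairs, made of 3,747 reactions of this class, 6.8 kcal/mol is the median size of a barrier's move and 0.4 kcal/mol that of a gap's; eight of ten gaps move by 0.8 kcal/mol or less; where the gap is called at B3LYP-D3(BJ)/def2-SVP, in 2,050 pairs, the order holds at ωB97M-V/def2-TZVP in 1,708, turns in 3 and is too close to call in 339; the count takes in this pair too.

For a further pair of this class, the gap at ωB97M-V/def2-TZVP is estimated as the gap at B3LYP-D3(BJ)/def2-SVP, plus or minus 0.8 kcal/mol in eight cases of ten; a single barrier is another matter: its median move, 6.8 kcal/mol, is at least twice the gap's, 0.4 kcal/mol; how true either level is lies outside these numbers.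

This pair's gap moves by 1.1 kcal/mol, beyond the allowance of 0.8 kcal/mol; the order of the two is too close to call at B3LYP-D3(BJ)/def2-SVP and called at ωB97M-V/def2-TZVP, with the methoxycarbonyl member the lower.

How often such an estimate holds was counted on some computed cases of the class; for further cases it may hold less often.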